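Exam question: for the step `N[c:3]1[nH][cH:9][c:6](O)[cH:5]1>>N[C@:3]12N[C@H:9]1[C:6](O)=[CH:5]2`, which bonds change and how high is its barrier?

In this step, as in every member of its class, a carbon-carbon bond forms, an aromatic carbon-carbon bond becomes a double bond, two aromatic carbon-carbon bonds become single bonds and two aromatic carbon-nitrogen bonds become single bonds; the members are steps that start from one molecule, all from two public data sets and recomputed here. The sorting looks at the changing bonds and at which of them share an atom, at nothing beyond in the molecule; the members hold up to 9 non-hydrogen atoms.

An amino group sits on C3 and a hydroxyl group on C6, while C5 and C9 each carry one hydrogen. The reactant is a pyrrole: a five-membered ring of C3, C5, C6, C9 and a nitrogen that bears a hydrogen and is bonded to C3 and C9. The one new bond is C3-C9, a single bond between the two carbons attached to that nitrogen. C6-C9 drops to a single bond, C3-C5 drops to a single bond, and C6-C5 rises to a double bond. The product is a bicycle with C3-C9 as the shared bond: a three-membered ring of C3, C9 and the nitrogen is fused to a four-membered ring of C3, C9, C6 and C5, which holds the double bond. C3 now bears the amino group and is bonded to the nitrogen, C5 and C9, with no hydrogen on it. C9 bears its hydrogen and is bonded to the nitrogen, C3 and C6. C6 bears the hydroxyl group on the double bond, and C5 bears its hydrogen there. C3 and C9 are both drawn as stereocentres in the product.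

Measured from the minimum at the reactant end of the path, the two barriers share one level, B3LYP-D3(BJ)/def2-SVP, which also gave geometries and harmonic frequencies; the gas counts as ideal, 1 atm, 298.15 K; in this class one molecule passes through the saddle point. The Gibbs free energy of activation is the electronic barrier plus the changes in zero-point energy and thermal enthalpy, plus the entropy term, which is minus the temperature times the change in entropy. This step's barrier: 85.5 kcal/mol in electronic energy, 84.0 kcal/mol in free energy; the correction is -1.5 kcal/mol. Over 58 counted steps of the class: a median correction of -1.8 kcal/mol, -2.8 kcal/mol to -0.9 kcal/mol for four in five; this step's correction lies inside that range. A margin of 1.0 kcal/mol around the electronic barrier less 1.8 kcal/mol took in at least four in five of these steps: keep it for a further step. What the median correction gives here, 83.7 kcal/mol, misses the computed 84.0 kcal/mol by 0.3 kcal/mol: inside the margin.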